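The molecule `C=C[C:6]#[N+:2][O-:4]` carries a vinyl group on C6, and C6 is bonded to N2, which is bonded to O4. As drawn, N2 has a formal positive charge and O4 a formal negative one, and C6 and O4 are the two ends that react. The alkene `[CH2:3]=[C:8](Cl)C(=O)OC` has two distinct carbons: C8 bears a chlorine and an ester group, while C3 is a bare methylene end. Either end of the vinyl-bearing molecule can bond to either alkene carbon, and this opens a fork with two bonds forming on each branch.

On the substituted carbon at carbon path, C6-C8 and O4-C3 form, as written in `C=C[C:6]#[N+:2][O-:4].COC(=O)[C:8](Cl)=[CH2:3]>>C=C[C:6]1=[N:2][O:4][CH2:3][C@:8]1(Cl)C(=O)OC`, and the product is `C=C[C:6]1=[N:2][O:4][CH2:3][C@:8]1(Cl)C(=O)OC`. On the substituted carbon at oxygen path, C6-C3 and O4-C8 form, as written in `C=C[C:6]#[N+:2][O-:4].COC(=O)[C:8](Cl)=[CH2:3]>>C=C[C:6]1=[N:2][O:4][C@@:8](Cl)(C(=O)OC)[CH2:3]1`, and the product is `C=C[C:6]1=[N:2][O:4][C@@:8](Cl)(C(=O)OC)[CH2:3]1`. Each product has a ring of five atoms made up of C6, N2, O4, C3 and C8, and in each the C3-C8 bond drops to a single bond and the C6-N2 bond drops to a double bond. The chlorine and the ester group end up on the ring carbon joined to C6 on the substituted carbon at carbon path, and on the ring carbon joined to O4 on the substituted carbon at oxygen path.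

The forecaster reasoned that C6 would approach the alkene closely while O4 would bond at longer range. The forecaster reasoned that the chlorine and the ester group would press against the vinyl-bearing C6 if C8 bonded there. It reasoned that O4 would be a slim end with a long forming bond. The forecaster mistook C6 for the nucleophile-like end, which in a nitrile oxide is the oxygen, and so argued that C6 would attack C3, where the accepting orbital of the alkene should be largest. It argued that O4 would then capture C8. Both lines of thought were expected to point to C6-C3 and O4-C8. The forecaster expected that the substituted carbon at oxygen path would have the lower barrier. It reasoned that the small vinyl group on C6 would limit the gap between the two barriers.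

Energies are given in electronic energy at ωB97M-V/def2-TZVP//B3LYP-D3(BJ)/def2-SVP in the gas phase, unless something else is named, and a barrier is counted from the separated molecules. As for the two barriers, the blind forecast that the substituted carbon at oxygen path would have the lower barrier holds: the barrier in electronic energy above the separated molecules at ωB97M-V/def2-TZVP//B3LYP-D3(BJ)/def2-SVP in the gas phase on the substituted carbon at oxygen path, 10.6 kcal/mol, is lower than that on the substituted carbon at carbon path, 12.9 kcal/mol. The blind forecast of 2.5 kcal/mol for the gap by which the substituted carbon at oxygen path would lie below the other, both barriers taken in electronic energy above the separated molecules at ωB97M-V/def2-TZVP//B3LYP-D3(BJ)/def2-SVP in the gas phase, came out 0.2 kcal/mol too large, which counts as a hit.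

Both transition states have the reacting atoms in a ring of five atoms, and in both the ester carbonyl group is s-cis to the reacting C3-C8 double bond. By bond order is meant the Wiberg bond order in the IAO basis, by charge the IAO charge, at B3LYP-D3(BJ)/def2-SVP. How far have the new bonds come? The optimised saddle point shows C6-C8 at 2.23 Å and O4-C3 at 2.13 Å at the transition state of the substituted carbon at carbon path, and at the transition state of the substituted carbon at carbon path, O4-C3 and C6-C8 are about equally far along. Its rival shows C6-C3 at 2.14 Å and O4-C8 at 2.47 Å at the transition state of the substituted carbon at oxygen path, and at the transition state of the substituted carbon at oxygen path, O4-C8 is less advanced than C6-C3. Along the reaction path, the transition state is early in both paths.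

Between the two saddle points, the barrier in electronic energy above the separated molecules at ωB97M-V/def2-TZVP//B3LYP-D3(BJ)/def2-SVP in the gas phase of the substituted carbon at carbon path lies 2.3 kcal/mol above that of the substituted carbon at oxygen path. The substituted carbon at oxygen path is favoured over the substituted carbon at carbon path, of the paths computed. For the two products, the reaction energy in electronic energy between the separate, relaxed molecules of the two sides at ωB97M-V/def2-TZVP//B3LYP-D3(BJ)/def2-SVP in the gas phase on the substituted carbon at oxygen path, -51.2 kcal/mol, is lower than that on the substituted carbon at carbon path, -46.1 kcal/mol.

Where does the charge sit at the two transition states? On the vinyl-bearing carbon, the charge on C6 at the transition state of the substituted carbon at oxygen path, 0.04 e, is more negative than that at the transition state of the substituted carbon at carbon path, 0.07 e. On the oxygen end, the charge on O4 at the transition state of the substituted carbon at oxygen path, -0.29 e, and that at the transition state of the substituted carbon at carbon path, -0.28 e, are about the same. The alkene carbons carry a charge of -0.10 e on C8 at the transition state of the substituted carbon at carbon path and a charge of -0.21 e on C3. On the rival path they carry a charge of -0.04 e on C8 at the transition state of the substituted carbon at oxygen path and a charge of -0.28 e on C3. As a second look at the barriers, the barrier in electronic energy above the separated molecules at B3LYP-D3(BJ)/def2-SVP in the gas phase on the substituted carbon at oxygen path, 5.2 kcal/mol, is lower than that on the substituted carbon at carbon path, 8.3 kcal/mol.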